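`c1ccc([C:3]#[N+:7][N-:4][C:5](c2cccnc2)=[CH2:9])cc1>>c1ccc([C:3]2=[N:7][N:4]=[C:5](c3cccnc3)[CH2:9]2)cc1`

`CC(C)O[C:5](=[CH2:9])[N-:4][N+:7]#[C:3]c1ccccc1>>CC(C)O[C:5]1=[N:4][N:7]=[C:3](c2ccccc2)[CH2:9]1`

Each of the two reactions drawn here, read from left to right, is a 1,5-electrocyclisation of an N-vinyl nitrile imine.

The single change: the group on C5, a pyridine ring in the 3-pyridyl member, an isopropoxy group in the isopropoxy member. Everything else in the two reactants is the same. Each reactant is an open chain of C3, N7, N4, C5 and C9, with a phenyl ring on C3. C3-N7 is drawn as a triple bond, N7 carries the positive formal charge and N4 the negative one. C5 is joined to N4 and doubly bonded to C9, the methylene end of the vinyl part. In the 3-pyridyl member, C5 holds a ring carbon of the pyridine, with one ring carbon between that atom and the ring nitrogen. In the isopropoxy member, C5 holds the oxygen, and the oxygen holds a carbon bearing two methyl groups.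

The bond changes are the same in both members. The two ends of the chain meet and C3-C9 forms; as drawn, it is the one new bond, and no bond breaks. C3-N7 drops to a double bond, N4-C5 rises to a double bond, and C5-C9 drops to a single bond. C5 keeps its three neighbours, and it stands next to C9, one end of the new bond. The changed group therefore sits one atom away from the new bond.

Each product is neutral, with a five-membered ring holding two neighbouring nitrogens and one methylene group. Going round that ring: C3, N7, N4, C5, C9, back to C3. The phenyl ring stays on C3 and the changed group on C5.

Gaps of 1.0 kcal/mol or less are left uncalled; either member's barrier starts from the reactant at its lowest located minimum; the numbers compared are barriers at B3LYP-D3(BJ)/def2-SVP in the gas phase; each structure is optimised at B3LYP-D3(BJ)/def2-SVP, and the harmonic frequencies are computed on it at the same level; for the free energies every molecule counts as an ideal gas at 1 atm and 298.15 K.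

For the 3-pyridyl member the barrier in electronic energy is 16.0 kcal/mol, for the isopropoxy member it is 14.6 kcal/mol, a gap of 1.4 kcal/mol with the isopropoxy member as the lower.

In free energy the barrier is 17.1 kcal/mol for the 3-pyridyl member and 15.5 kcal/mol for the isopropoxy member; between the two lies a gap of 1.6 kcal/mol, the isopropoxy member being the lower.

The 3-pyridyl member's barrier moves by +1.1 kcal/mol from electronic energy to free energy, the isopropoxy member's by +0.9 kcal/mol; taken as the isopropoxy member's barrier less the 3-pyridyl member's, the gap is -1.4 kcal/mol in electronic energy and -1.6 kcal/mol in free energy, a move of 0.2 kcal/mol.

For the 86 pairs counted in this class, which 59 reactions make up, the sizes of the moves have these medians: 0.7 kcal/mol for a barrier, 0.4 kcal/mol for a gap; for eight of ten gaps the move is 0.6 kcal/mol or less; the order that is called in electronic energy, in 41 pairs, stands in free energy in 30, is turned round in none and is too close to call in 11; this pair is one of those counted.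

If a further pair of this class is in question, carry the gap over from electronic energy to free energy unchanged and allow 0.6 kcal/mol, which covers eight cases of ten; a barrier by itself moves by 0.7 kcal/mol in the median, more than a gap (0.4 kcal/mol) but less than twice as far; the 0.6 kcal/mol comes from the spread of the gaps' moves and holds nothing of the error of the harmonic treatment.

Worked on this pair: a move of 0.2 kcal/mol, within the 0.6 kcal/mol that eight of ten keep; the isopropoxy member has the lower barrier in electronic energy and in free energy alike: the order holds.

How often such an estimate holds was counted on some computed cases of the class; for further cases it may hold less often.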